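How far along its path does the saddle point of this step lie, and where does that stand among the steps of its class?

Look at the groups as drawn: `C[C:2](=[O:7])[N:4](c1ccncc1)[Si:6](C)(C)C>>C/[C:2]([O:7][Si:6](C)(C)C)=[N:4]\c1ccncc1`. On the left stands an amide. Its nitrogen, N4, carries three groups: the acetyl group through C2, a pyridine ring through the ring carbon opposite the ring nitrogen, and a trimethylsilyl group through Si6. There is no hydrogen on N4. Next to it, C2 bears a methyl group, the carbonyl oxygen O7 and N4. O7 has C2 as its one neighbour. Si6 bears three methyl groups and N4. On the right stands an isomer, an imidate. There C2 bears the same methyl group and is joined to N4 by a double bond and to O7 by a single bond. O7 now carries the trimethylsilyl group, and N4 keeps the pyridine ring.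

The step drawn here, read from left to right, is a 1,3-shift of a silyl group from nitrogen to oxygen.

Now take the bonds one at a time. Si6-O7 forms, a new bond between silicon and the oxygen. Si6-N4 breaks. N4-C2 rises to a double bond, and C2-O7 drops to a single bond. That makes one bond formed, one broken and two that change their order. Both N4 and O7 are joined to C2 on each side of the arrow, so Si6 passes between two neighbours of one and the same carbon.

Counting neighbours helps to keep this straight. Si6 has four on both sides, and C2 has three on both sides. N4 goes from three neighbours to two, and O7 goes from one to two. The groups around these atoms stay where they are: the methyl group on C2, the three methyl groups on Si6 and the pyridine ring on N4. The ring nitrogen carries no label, and no bond to it changes. No hydrogen moves in this step, and no atom carries a formal charge on either side.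

Counted from the minimum at the reactant end of the path, the energies are electronic, at B3LYP-D3(BJ)/def2-SVP in the gas phase; how far a bond has come is measured by the share made of its change in Wiberg bond order from end to end of the path. 16.7 kcal/mol is the barrier, +0.7 kcal/mol the reaction energy. At the saddle point Si6-O7 measures 2.02 Å (bond order 0.38) and Si6-N4 measures 2.07 Å (bond order 0.44). The 46 steps of its class, computed alike, have a median of 51% for how far the two forming and breaking bonds have come at the saddle point, and eight of ten lie between 48% and 55%; here it is 48% on the mean: this step lies at the lower edge of that span. These steps split at their median reaction energy, +9.2 kcal/mol: the less uphill half has its saddle points at a median of 49%, the other half at 53%: in this class the bonds have come less far at the saddle points of the less uphill steps; this step is of the less uphill half. The 87 classes computed alike, cut in three by their median reaction energies: in the most downhill third (-107.9 kcal/mol to -31.5 kcal/mol) the classes' saddle points lie at a median of 27%, in the middle third at 39%, in the third at the uphill end (-9.5 kcal/mol to +39.7 kcal/mol) at 51%; this step's class, at +9.2 kcal/mol, is of the last third; for related steps textbooks know this direction, the more downhill the earlier the saddle point, as the Hammond postulate.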